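Which bonds have to be made and broken in `c1ccc(O[C:3]2=[CH:5][CH2:4]O[CH2:9]2)cc1>>c1ccc(O[c:3]2[cH:5][cH:4]o[cH:9]2)cc1.[H][H]`? H9-H4 forms, H9-C9 breaks and C4-H4 breaks. The step drawn here, read from left to right, is a loss of dihydrogen from a five-membered ring (a 1,4-elimination across the ring). What do you have on the left? One molecule, `[CH:5]1=[C:3](Oc2ccccc2)[CH2:9]O[CH2:4]1`: a five-membered ring of four carbons and one oxygen, whose only substituent is a phenoxy group on C3. What do you have on the right? Two molecules: `c1ccc(O[c:3]2[cH:5][cH:4]o[cH:9]2)cc1`, a phenoxyfuran, and `[H][H]`, dihydrogen, made of H9 and H4. Where do those two hydrogens sit at the start? H4 sits on C4 and H9 sits on C9. Each of these two carbons is a methylene carbon on the left and bears one hydrogen on the right. Count the hydrogens on the ring and you find five on the left and three on the right. And the double bonds? C3-C5 is the one double bond of the ring on the left, and it drops to a single bond. C9-C3 rises to a double bond, and C5-C4 rises to a double bond. Throughout this class one molecule becomes two; the two reaction energies told here are taken between the separate, relaxed molecules of the two sides, as the product side's energy less the reactant side's; the level is B3LYP-D3(BJ)/def2-SVP in the gas phase, for geometries and harmonic frequencies too. A correction of -7.7 kcal/mol leads from this step's reaction energy of 16.0 kcal/mol in electronic energy to 8.3 kcal/mol with zero-point energy. Every vibration keeps some energy even at absolute zero, its zero-point energy; two molecules made from one have fewer vibrations together than the one had. Over 8,144 computed steps of every class in which one molecule becomes two (up to 24 non-hydrogen atoms), the correction has a median of -3.8 kcal/mol, and four in five lie between -5.0 kcal/mol and -2.4 kcal/mol; without a class to go by, the estimate is the electronic reaction energy less 3.8 kcal/mol, give or take 1.4 kcal/mol. The 210 steps counted for this class have their median correction at -7.7 kcal/mol, and four in five of the corrections lie between -8.9 kcal/mol and -7.6 kcal/mol; this step's own correction lies inside that range. The class's rule gives a further step's reaction energy with zero-point energy as its electronic reaction energy less 7.7 kcal/mol, give or take 1.2 kcal/mol (how far that range reaches from its median); the two margins come from how far the corrections scatter; the error of the level itself is in neither. On this step, by the count of molecules alone, 16.0 kcal/mol less 3.8 kcal/mol gives 12.2 kcal/mol, 3.9 kcal/mol from the computed 8.3 kcal/mol: outside the count's margin of 1.4 kcal/mol. With the class's median, 16.0 kcal/mol less 7.7 kcal/mol, the estimate for this step, 8.3 kcal/mol, meets the computed value to the tenth; the nearer estimate is the class's.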